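Which bonds have to be made and broken, between which labelled atoms, in `FC(F)(F)[C:5]#[N+:1][O-:3].COC[C:6](C(F)F)=[O:8]>>COC[C@@:6]1(C(F)F)[O:3][N:1]=[C:5](C(F)(F)F)[O:8]1`, and what barrier does this step carry?

The step drawn here, read from left to right, is a 1,3-dipolar cycloaddition of a nitrile oxide to a carbonyl group.

The bonds to be made are C5-O8 and O3-C6, and no bond is drawn as lost outright between the two sides. Two other bonds differ in their drawn order: C5-N1 is a triple bond on the left and a double bond on the right, and O8-C6 is a double bond on the left and a single bond on the right. O3-N1 is drawn single on both sides.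

In the nitrile oxide, `[O-:3][N+:1]#[C:5]C(F)(F)F`, C5 carries a trifluoromethyl group and is bound to N1, which bears a formal positive charge; O3, bound to N1, bears a formal negative charge. The ketone, `COC[C:6](=[O:8])C(F)F`, offers the carbonyl group made of C6 and O8. C6 carries a methoxymethyl group and a difluoromethyl group, and no hydrogen stands on it. O8 is bound to C6 alone. The two ends of the nitrile oxide meet the two ends of the carbonyl group crosswise: carbon C5 pairs with oxygen O8, and oxygen O3 pairs with carbon C6. At the saddle point C5, N1, O3, C6 and O8 form a ring of five atoms.

The product, `COC[C@@:6]1(C(F)F)[O:3][N:1]=[C:5](C(F)(F)F)[O:8]1`, is a neutral molecule with a new ring of five atoms, closed by the two new bonds. C5 now bears O8 beside its trifluoromethyl group and its double bond to N1, and C6 now bears O3 and O8 beside its two carbon groups and is drawn with one defined configuration. The formal charges on N1 and O3 are gone.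

Electronic energies in the gas phase, barriers from the separated molecules; both levels on geometries from B3LYP-D3(BJ)/def2-SVP.

From B3LYP-D3(BJ)/def2-SVP to B3LYP-D3(BJ)/def2-TZVP this step's barrier goes from 8.6 kcal/mol to 13.1 kcal/mol: by +4.5 kcal/mol.

Eight of ten of the 47 steps of its class computed alike show a move between +1.5 kcal/mol and +3.6 kcal/mol, with a median of +2.7 kcal/mol: this step lies over the upper end of that span.

For a next step of this class computed alike: add the class's median to the barrier at B3LYP-D3(BJ)/def2-SVP and allow for 1.2 kcal/mol: in eight of ten or more of these steps the sum lay that near the barrier at B3LYP-D3(BJ)/def2-TZVP.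

On this step itself 8.6 kcal/mol with the median added gives 11.3 kcal/mol, 1.8 kcal/mol from the 13.1 kcal/mol at B3LYP-D3(BJ)/def2-TZVP: outside that allowance; taken as it is, the barrier at B3LYP-D3(BJ)/def2-SVP misses that at B3LYP-D3(BJ)/def2-TZVP by 4.5 kcal/mol; this step is itself among the 47 steps counted.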